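How high is the barrier when the two rings of this molecule pass each other? Turn first to the drawing: `Fc1ccc(C(Nc2[n:4]([CH3:3])[c:6](-[c:7]3[c:9](ccc[cH:10]3)[O:8]C)[cH:5]n2)=O)cc1`. The moving part is the bond C7-C6, which joins a benzene ring to a five-membered imidazole ring. The motion is a rotation about the bond linking two aromatic rings, through the plane. Around C7-C6, C10 bears a hydrogen, C9 bears a methoxy group, C5 bears a hydrogen and N4 bears a methyl group. The origin of both geometries and energies is OrbMol v2 (a neural network potential).

The forecaster, given only the drawing, reasoned that the start had to be strongly twisted, because the methyl group on N4 and the methoxy oxygen on C9 could not both sit comfortably near the plane, and judged that conjugation between the rings only partly resisted this. It took the crossing to use the gentler pairing, with the methoxy oxygen resting softly against the polarised H5 on C5 and the methoxy methyl group pointing away in the benzene plane. It located the real trouble between H10 on C10 and the hydrogens of the methyl group on N4. It reasoned that the five-membered ring splayed its substituents outward, that this methyl group could rotate to present a favourable face, and that angle opening and bending absorbed some strain, though the oxygen limited how far the rings could shear. It added that regained conjugation repaid part of the cost and that the remote amide chain hardly mattered. It therefore forecast a small barrier, far below that of the opposite pairing, where methoxy meets the methyl group on N4.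

The calculation settles the geometry first. At the transition state C9 faces C5 and C10 faces N4. The torsion angle C9-C7-C6-N4 measures 171° at the saddle point. The twist about C7-C6 passes from about 45° in the first minimum to 7° in the transition state and to about 60° in the second minimum. On the twist at the start the forecaster said 52°, which is about 7° too wide. At the saddle point, where C9 meets C5, O8···H5 is down to 2.18 Å. The potential stands in for ωB97M-V/def2-TZVPD. Where C10 passes N4, the nearest approach is H10···H3 at 1.96 Å. The angle C7-C6-C5 is 132° in the first minimum, 130° at the transition state and 132° in the second minimum. C7-C6 moves from 1.47 Å in the first minimum to 1.48 Å in the transition structure and to 1.47 Å in the second minimum.

The energies come next. Energies are gas-phase electronic energy, measured from the starting form, unless noted. The passage costs a barrier of 5.5 kcal/mol in electronic energy. The path started from a single initial conformer. The forecast of 3.5 kcal/mol for the barrier in electronic energy turned out 2.0 kcal/mol too low. Thermal corrections turn this into 6.9 kcal/mol as the free energy of activation at 298 K (low modes after Grimme). Counted from the start, the final form is 1.4 kcal/mol higher in electronic energy, and the free energy of the step at 298 K comes to 0.5 kcal/mol. Leaving the second minimum takes 4.1 kcal/mol in electronic energy for the reverse step. The answer stops there. The passage with C9 facing N4 was not computed.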